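Can you walk me through this step from its structures, and then tell me what its numbers say?

Start with the groups at the reacting atoms, as drawn. In `CC(=O)[N-:9][N+:3](C)=[CH2:4]`, N9 carries the negative charge and an acetyl group, and next to it N3 carries the positive charge, a methyl group and a double bond to C4, a methylene end. In `O=[N+]([O-])[CH:2]=[CH2:7]`, C2 carries a nitro group and one hydrogen, and C7 is the methylene end of the double bond to C2. The right side of the step is `CC(=O)[N:9]1[N:3](C)[CH2:4][C@H:2]([N+](=O)[O-])[CH2:7]1`. The step drawn here, read from left to right, is a 1,3-dipolar cycloaddition of an azomethine imine to an alkene.

Two new bonds stand on the product side. C4-C2 is a new bond between the methylene carbon of the azomethine imine and the nitro-bearing carbon of the alkene. N9-C7 is a new bond between the acetyl-bearing nitrogen and the other alkene carbon. C4-N3 drops to a single bond, and C2-C7 drops to a single bond. The formal charges on N9 and N3 are gone on the product side, where both nitrogens are neutral. The product is a five-membered ring of two adjacent nitrogens and three carbons. C2 is a stereocentre on the product side as drawn, which it was not in the alkene.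

Only the level of the energy changes: the geometries are those of B3LYP-D3(BJ)/def2-SVP; a reaction energy is the difference between the separate, relaxed molecules of the two sides; electronic energies in the gas phase are used throughout. From B3LYP-D3(BJ)/def2-SVP to ωB97M-V/def2-TZVP this step's reaction energy goes from -47.7 kcal/mol to -49.1 kcal/mol; the shift is -1.4 kcal/mol. For this class (238 counted steps), the shift has a median of -1.9 kcal/mol, eight of ten from -2.9 kcal/mol to -0.7 kcal/mol; this step is among those counted and lies inside that span. For a further step in this class, the estimate of the reaction energy at ωB97M-V/def2-TZVP is the value at B3LYP-D3(BJ)/def2-SVP less 1.9 kcal/mol, give or take 1.2 kcal/mol (how far the span above reaches from its median); such a margin covers the move from one level to the other and says nothing of the error left at the second. This step by the rule: -47.7 kcal/mol less 1.9 kcal/mol comes to -49.6 kcal/mol; at ωB97M-V/def2-TZVP the calculation gives -49.1 kcal/mol, a gap of 0.5 kcal/mol, inside the margin.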